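`Cc1c[c:8]([CH3:1])[n:2](-[c:3]2[n:6]ccc3cc(Nc4n[nH]c5cccnc45)c[cH:4][c:7]32)[n:5]1`

This molecule is built from three ring systems joined end to end. A pyrazole, a five-membered ring with two neighbouring nitrogens, carries a methyl group on each of two of its carbons and is bonded through its nitrogen N2 to carbon C3 of an isoquinoline. From the benzene ring of that isoquinoline, an amine nitrogen with its one hydrogen bridges out to a third system, where a five-membered ring with two neighbouring nitrogens is fused to a six-membered ring holding one nitrogen. Here is the drawing: `Cc1c[c:8]([CH3:1])[n:2](-[c:3]2[n:6]ccc3cc(Nc4n[nH]c5cccnc45)c[cH:4][c:7]32)[n:5]1`. The part to watch is the bond N2-C3, about which the pyrazole swings against the isoquinoline. No bond forms or breaks: this is the passage of two joined aromatic rings through a common plane. Of the four atoms beside the axis, N5 is bare, C8 bears a methyl group, N6 is bare and C7 belongs to a fused ring. Behind both energies and geometries stands OrbMol v2, a neural network potential.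

The forecaster saw only the drawing and the motion, and reasoned from the two flanks of the moving bond. The crossing on offer looked like the better of the two ways through the plane, with the methyl group on C8 set beside the hydrogen-free N6 and the lone pair of N5 turned towards H4, a weak attraction in place of a collision. The opposite crossing, the forecaster judged, pushed that methyl group into H4 and set two lone pairs against each other, at far greater cost. Even the better plane was not free of strain, however, as the methyl hydrogens crowded N6 while H4 pressed on N5, and the rigid rings squeezed both contacts at once. The forecaster therefore pictured a minimum twisted by a moderate angle, which eased both contacts. Passage through the plane was expected to cost only a little, as the electrons shared across the bond between the rings, together with the contact between N5 and H4, paid back most of the strain.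

Now the calculation. The potential was built to copy ωB97M-V/def2-TZVPD. The path runs through three points, and the geometry comes first. At the saddle point C8 faces N6 and N5 faces C7. At the saddle point the angle between the two ring planes comes to 0°; it is about 45° in the form it leaves and about 45° in the form it reaches. The torsion C8-N2-C3-C7 is 180° in the transition structure. On the forecast of the shape, the verdict reads: the guess for the twist at the start, 42°, lay about 3° too narrow. At the saddle point, where C8 meets N6, H1···N6 is down to 2.58 Å. Where N5 passes C7, the nearest approach is N5···H4 at 2.11 Å. The hinge itself comes next. N2-C3 is 1.42 Å at all three points. The angle N5-N2-C3 moves from 120° in the form it leaves to 121° in the transition structure and to 120° in the form it reaches.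

Energy comes last. Counting starts at the first minimum, in gas-phase electronic energy. The path begins with a climb of 2.9 kcal/mol to the saddle point. One initial conformer lies behind the barrier. The end lies at 0.1 kcal/mol against the start, which counts as level. On the barrier the forecaster offered 2.0 kcal/mol, which is 0.9 kcal/mol too low. A second flat form, C8 beside C7, was left out.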